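Start with what sits on the reacting atoms. In `F[C:5](=[CH2:2])[CH:6]=[O:8]` a fluorine stands on C5. C5 also carries the methylene end C2 through a double bond and the aldehyde carbon C6, which is doubly bonded to O8. The four atoms C2, C5, C6 and O8 make a continuous chain. The other molecule, `C1[CH:7]=[CH:4]1`, is a three-membered ring whose double bond joins C7 and C4, with one methylene group bridging them. In the product `F[C:5]1=[CH:6][O:8][C@@H:4]2C[C@@H:7]2[CH2:2]1` the chain and the two ring carbons have been tied into a six-membered ring that holds O8, and the three-membered ring is still there, fused to it.

The bookkeeping can be read from the drawings. C2-C7 forms and O8-C4 forms. C5-C6 rises to a double bond. C2-C5 drops to a single bond, C6-O8 drops to a single bond, and C7-C4 drops to a single bond. The reacting atoms form a ring of six at the transition state, and the path treated is the exo one.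

What would one expect from the structures alone? The forecaster reasoned that the double bond of the small ring should be an eager partner, and that the fluorine on C5 should make C2 keener to take up electrons. It therefore expected a low barrier. The forecaster judged that much energy should be released, so the transition state should come early. The forecaster thought that the carbon-carbon contact would be the better orbital match, so C2-C7 should change before O8-C4. It still expected one continuous event, with no intermediate on the way.

Now the computed path. For all that comes next, energies are given in electronic energy at B3LYP-D3(BJ)/def2-SVP in the gas phase, unless something else is named, and a barrier is counted from the complex of the two partners. One convention besides: the bond orders are of Wiberg's kind, in the IAO basis.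

How high is the top? The climb comes out as a barrier of 14.8 kcal/mol in electronic energy above the complex of the two partners at B3LYP-D3(BJ)/def2-SVP in the gas phase. On the same geometries, the second method yields a barrier of 20.5 kcal/mol in electronic energy above the complex of the two partners at ωB97M-V/def2-TZVP//B3LYP-D3(BJ)/def2-SVP in the gas phase. On the height, the blind forecast of 13.0 kcal/mol for the barrier in electronic energy above the complex of the two partners at B3LYP-D3(BJ)/def2-SVP in the gas phase came out 1.8 kcal/mol too low, which counts as a hit. Where does the top lie? The blind forecast that the transition state would be early holds: judged by how far the bond changes have come, the transition state is early.

Past the top, look at the two new contacts side by side: 50% into the stretch of the path in which the bonds change, the electronic energy at B3LYP-D3(BJ)/def2-SVP in the gas phase stands at 11.0 kcal/mol above the complex of the two partners; C2-C7 is 1.95 Å long (bond order 0.62), O8-C4 is 2.13 Å long (0.39). What remains to be seen is where both contacts stand close to the product end: 98% into that stretch the energy stands at -35.0 kcal/mol; C2-C7 is 1.56 Å long (bond order 0.97), O8-C4 is 1.57 Å long (0.88).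

Is there a resting place along the way? In the calculation, the blind forecast that the path would run in one stage holds: the path runs in one stage. As to the sequence of the two new bonds, the forecast that C2-C7 would change before O8-C4 along the path has the numbers leaning in its favour: they put C2-C7 ahead, though not by enough on every measure for a firm call.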